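A: How high is the barrier of this one step: `c1cc(Cl)c2c(n(cc2Cc2ccc(cc2)-c2ccccc2)[C@H]2[C@@H]([C@H:6]([O:2][C:5](C)=[O:1])[C@@H:9](O)CO2)O)c1>>[C:5](C)([OH:1])=[O:2].n1([C@@H]2OC[C:9](O)=[CH:6][C@H]2O)cc(Cc2ccc(-c3ccccc3)cc2)c2c1cccc2Cl`?

B: In kind, the step is a loss of acetic acid from an acetate. Which bonds have to change for that?

A: Read the two sides. O1-H9 forms, O2-C6 breaks and C9-H9 breaks. That makes one new bond and two lost ones.

B: Where do those atoms sit?

A: O1 and O2 are the two oxygens on C5, the acetyl carbon, and O1 is the carbonyl oxygen in the reactant. O2 joins C5 to the ring carbon C6. C6 is bonded to C9, and C9 bears a hydroxyl group and H9. The other ring neighbour of C6 carries a hydroxyl group too, and the carbon beyond that one bears the indole nitrogen.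

B: What else differs between the two sides?

A: C5-O1 turns into a single bond, and C5-O2 rises to a double bond. In the ring, C6-C9 becomes a double bond, and the hydroxyl group on C9 stands on that double bond in the product. In the product acetic acid, the former H9 sits on O1.

B: Then the open questions concern the saddle point. How long are the three bonds there? And what are the two breaking bonds like in the reactant, for comparison?

A: For comparison, the computation finds O2-C6 at 1.45 Å at the path's reactant end and C9-H9 at 1.09 Å at the reactant end.

B: And at the saddle point?

A: There the optimised structure has lengths of 1.45 Å for O1-H9 and 2.13 Å for O2-C6 and 1.23 Å for C9-H9 in the transition structure. Acetic acid itself has O1-H9 at 0.98 Å at the product end. For what comes next, GFN2-xTB supplied the bond orders, of Wiberg's kind.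

B: Then what orders do the three bonds carry at the saddle point?

A: The structure has O1-H9 with a bond order of 0.26 at the transition state, O2-C6 with a bond order of 0.26 and C9-H9 with a bond order of 0.54.

B: And the pair on C5, and the ring bond?

A: The pair on C5 shows C5-O1 with a bond order of 1.45 and C5-O2 with a bond order of 1.44. The ring bond shows C6-C9 with a bond order of 1.31.

B: How high, then?

A: On energies, gas-phase electronic energy is meant, measured from the minimum on the reactant side. Both energies and geometries are those of OrbMol v2 (a neural network potential). The potential approximates ωB97M-V in def2-TZVPD. A small network taught on like steps at the potential's target DFT level adjusted the electronic energies and left the geometries unchanged. This step has an activation barrier of 47.3 kcal/mol. One initial conformer underlies the barrier.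

B: And the products?

A: The calculation gives a -1.4 kcal/mol reaction energy between the two end minima, the products staying together as one complex. Electronic energies hold no zero-point energy, while a hydrogen moves in this step. The drawing leaves out a hydrogen bond from a hydroxyl hydrogen to O2, present at all three points.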